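What can be read off the drawing before any number is asked for? The reactant is `CC(C)=C(C)N[CH:6](N)[OH:3]`. C6 carries four things: the hydrogen H6, the hydroxyl oxygen O3 with its hydrogen H3, a free amino group, and a second nitrogen that is tied to a fully methylated alkene carbon. The products are `CC(C)=C(C)N[C:6](N)=[O:3]` and `[H][H]`. C6-H6 breaks, O3-H3 breaks, H3-H6 forms, and C6-O3 rises to a double bond. The reacting atoms C6, H6, H3 and O3 form a ring of four atoms at the transition state.

What would one expect from that alone? The forecaster reasoned that neither hydrogen could leave on its own in the gas phase, so it expected a path through a single saddle point with no stop on the way. It expected a costly climb, because a ring this small should bring the two hydrogens together with poor overlap. The forecaster argued that the two nitrogens on C6 would make H6 more hydride-like and would steady the growing carbonyl, so the cost should stay under that of a plain alcohol. The forecaster thought the alkene substituent would add little to this. It reasoned that H6 should be the hydrogen that moves toward its partner, so the bond from C6 to H6 should give way ahead of the making of the new bond between the hydrogens. It guessed a saddle point in the middle of the path.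

Two conventions have to be fixed before any of this can be checked. On energies, barriers are counted from the minimum at the reactant end of the path; unless something else is named they are given in electronic energy, in the gas phase, at B3LYP-D3(BJ)/def2-SVP. On bonding, the bond orders are of Wiberg's kind, in the IAO basis.

Where do the three hydrogen-bearing bonds stand on the reactant side of the path? In the calculation, at 23% of the stretch of the path in which the bonds change the electronic energy at B3LYP-D3(BJ)/def2-SVP in the gas phase is 44.2 kcal/mol above the minimum at the reactant end of the path, with H3-H6 at 1.64 Å (bond order 0.04), C6-H6 at 1.66 Å (0.56), O3-H3 at 0.98 Å (0.77). The thing to look at next is the top of the climb, and where it lies. The transition state comes at 52% of the stretch of the path in which the bonds change. On its placement, the blind forecast that the transition state would be central holds: judged by how far the bond changes have come, the transition state is central.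

How high is that top? The path's own level yields a barrier of 55.6 kcal/mol in electronic energy above the minimum at the reactant end of the path at B3LYP-D3(BJ)/def2-SVP in the gas phase. A single-point energy on the same geometry puts beside it a barrier of 59.5 kcal/mol in electronic energy above the minimum at the reactant end of the path at ωB97M-V/def2-TZVP//B3LYP-D3(BJ)/def2-SVP in the gas phase. Set against the height of the path, the blind forecast of 72.0 kcal/mol for the barrier in electronic energy above the minimum at the reactant end of the path at B3LYP-D3(BJ)/def2-SVP in the gas phase came out 16.4 kcal/mol too high.

Which bond moves when? Each bond has a midpoint of its own change that can be asked for. For the bond at carbon, C6-H6 reaches half of its change at 32% of the stretch of the path in which the bonds change. For the bond at oxygen, O3-H3 reaches half of its change at 62% of that stretch. For the new bond, H3-H6 reaches half of its change at 66% of that stretch. The sequence: the blind forecast that C6-H6 would change before H3-H6 along the path holds: along the path H3-H6 lags behind C6-H6.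

Does any of this break the path into separate parts? The forecast that the path would run in one stage holds: along the path the bonds change in one stage.

What remains to be seen is the product end, where the question is how the departing pair of hydrogens relates to C6 and O3. Computed there, at 98% of the stretch of the path in which the bonds change the electronic energy at B3LYP-D3(BJ)/def2-SVP in the gas phase is 10.3 kcal/mol above the minimum at the reactant end of the path, with H3-H6 at 0.77 Å (bond order 0.89), C6-H6 at 2.27 Å (0.00), O3-H3 at 1.60 Å (0.07).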